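Student: What happens, bond by bond, when this aryl azide meets this alkene?

Tutor: Let us start with the drawings and read off what sits where. The reaction as drawn is `Clc1ccccc1[N:3]=[N+:9]=[N-:5].CO/[CH:2]=[CH:6]/C=O>>CO[C@H:2]1[N:3](c2ccccc2Cl)[N:9]=[N:5][C@@H:6]1C=O`. In the azide, N3 carries the benzene ring, and that ring has a chlorine on the carbon next to the one bonded to N3. N9 is the central nitrogen, with the formal plus charge, and N5 is the terminal nitrogen, with the formal minus charge. In the alkene, C2 carries the methoxy group and C6 carries the aldehyde group, and these two carbons are joined by the double bond.

As drawn, from left to right, this step is a 1,3-dipolar cycloaddition of an azide to an alkene.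

Now compare the two sides of the arrow. On the right, N3 is bonded to C2 and N5 is bonded to C6, so two bonds form: N3-C2 and N5-C6. The ring on the right has five atoms: C2, N3, N9, N5 and C6. N3-N9 drops to a single bond, and C2-C6 drops to a single bond. The methoxy group stays on C2, the aldehyde group stays on C6, and the benzene ring stays on N3.

Two conventions will help with the numbers. For the energies, here the level is B3LYP-D3(BJ)/def2-SVP in the gas phase, energies are told in electronic energy and a barrier is measured from the complex of the two partners, save where something else is named. For the bonds, charges are IAO charges and bond orders are Wiberg bond orders in the IAO basis.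

Now walk along the path from the reactant end, with your eyes on N3 and C2, and on N5 and C6. In the calculation, once 25% of the stretch of the path in which the bonds change lies behind, the electronic energy at B3LYP-D3(BJ)/def2-SVP in the gas phase has come to 15.1 kcal/mol above the complex of the two partners; N3-C2 measures 2.24 Å (bond order 0.17), N5-C6 measures 2.39 Å (0.15).

Where does the transition state lie? 48% of the stretch of the path in which the bonds change lies before the transition state. Judged by how far the bond changes have come, the transition state is early. The path has a single stage.

How high does it stand? The calculation gives a barrier of 19.0 kcal/mol above the complex of the two partners, in electronic energy at B3LYP-D3(BJ)/def2-SVP in the gas phase. Beside it stands a barrier of 22.6 kcal/mol above the complex of the two partners, in electronic energy at ωB97M-V/def2-TZVP//B3LYP-D3(BJ)/def2-SVP in the gas phase.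

The reacting atoms form a ring of five atoms at the transition state. Its shape is s-cis: the oxygen of the aldehyde group on C6 lies on the same side of its bond to C6 as the double bond C2-C6.

And how do N3-C2 and N5-C6 stand at the transition state? Once 48% of the stretch of the path in which the bonds change lies behind, the electronic energy at B3LYP-D3(BJ)/def2-SVP in the gas phase has come to 19.0 kcal/mol above the complex of the two partners; N3-C2 measures 2.04 Å (bond order 0.37), N5-C6 measures 2.11 Å (0.39).

Look once again at N3 and C2, and at N5 and C6. Along the computed path, once 98% of that stretch lies behind, the energy has come to -5.0 kcal/mol; N3-C2 measures 1.55 Å (bond order 0.88), N5-C6 measures 1.55 Å (0.93).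

From the point at 98% of that stretch the energy has 6.9 kcal/mol yet to fall to the minimum at the product end of the path. In the calculation, the step has a -11.9 kcal/mol reaction energy between the minima at the two ends of the path, in electronic energy at B3LYP-D3(BJ)/def2-SVP in the gas phase. B3LYP-D3(BJ)/def2-SVP puts this step's reaction energy too high: on the same geometries ωB97M-V/def2-TZVP gives -19.7 kcal/mol.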